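Good morning, everyone. We begin at the reactant end of the path, and here is the step you have to read today: `CCc1ccc([N:7]2[CH2:6][C:1]2(C#N)C#N)cc1>>CCc1ccc([N+:7](=[CH2:6])[C-:1](C#N)C#N)cc1`. Look at the left side. What do you find there? You find a three-membered ring built from N7, C6 and C1. N7 carries a benzene ring, and that benzene ring has an ethyl group in the position opposite N7. C6 is a methylene carbon with two hydrogens. C1 carries two cyano groups and has no hydrogen. Each of the three ring atoms is joined to the other two, and no atom bears a formal charge.

Now go to the right side. What has gone? The three-membered ring has gone. C1 and C6 are no longer joined to each other. C1-C6 breaks, and it is the one bond drawn as breaking. N7-C6 rises to a double bond. N7 stays joined to C1. N7 now bears a positive formal charge, and C1 bears a negative formal charge. Those two charges cancel, so the molecule as a whole stays neutral. The benzene ring with its ethyl group and the two cyano groups stand unchanged in the drawing.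

The step drawn here, read from left to right, is a ring opening of an aziridine to an azomethine ylide.

The drawing tells you what changes. The path tells you where it changes and at what cost. Two conventions come in here. Energies are given in electronic energy at B3LYP-D3(BJ)/def2-SVP in the gas phase, unless something else is named, and a barrier is counted from the minimum at the reactant end of the path. Also, bond orders are Wiberg bond orders in the IAO basis.

Now walk along the path with your eye on C1-C6, the bond that breaks. What length and bond order does C1-C6 have around the middle of the stretch? 51% into the stretch of the path in which the bonds change, the electronic energy at B3LYP-D3(BJ)/def2-SVP in the gas phase stands at 23.1 kcal/mol above the minimum at the reactant end of the path; C1-C6 is 1.92 Å long (bond order 0.62). Stay with that same bond. At which point of the stretch does C1-C6 pass its midway mark? C1-C6 is half changed at 58% of the stretch of the path in which the bonds change.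

Next comes the top of the path. Where does the transition state lie? The transition state lies at 63% of that stretch. Judged by how far the bond changes have come, the transition state is central. The path runs in one stage. How high does that saddle point stand? The calculation finds a barrier of 24.1 kcal/mol in electronic energy above the minimum at the reactant end of the path at B3LYP-D3(BJ)/def2-SVP in the gas phase. Beside it stands a barrier of 32.1 kcal/mol in electronic energy above the minimum at the reactant end of the path at ωB97M-V/def2-TZVP//B3LYP-D3(BJ)/def2-SVP in the gas phase.

Now cross to the far side of the saddle point. What remains of C1-C6 there? 99% into the stretch of the path in which the bonds change, the electronic energy at B3LYP-D3(BJ)/def2-SVP in the gas phase stands at 19.4 kcal/mol above the minimum at the reactant end of the path; C1-C6 is 2.19 Å long (bond order 0.27). At 99% of that stretch the path is not yet at its end: the energy there lies 21.6 kcal/mol above the minimum at the product end of the path. Over the whole step, the calculation gives a -2.2 kcal/mol reaction energy in electronic energy between the minima at the two ends of the path at B3LYP-D3(BJ)/def2-SVP in the gas phase. With the geometries unchanged, a better level, ωB97M-V/def2-TZVP, gives this step a reaction energy of +5.8 kcal/mol. In electronic energy the step is therefore uphill, not downhill.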